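`CCOc1cn[c:2]([O:5]/[CH:1]=[N:7]/C)nc1`

One position varies in this series: the ring carbon that stands opposite C2 in a six-membered ring with two nitrogen atoms. Five groups are tried there: ethoxy, isopropyl, propyl, methyl and cyclopropyl. What do these five molecules have in common, away from that position?

The ethoxy member shows the shared step as drawn: `CCOc1cn[c:2]([O:5]/[CH:1]=[N:7]/C)nc1>>CCOc1cn[c:2]([N:7](C)[CH:1]=[O:5])nc1`. On the left, the ring carbon C2 carries O5, O5 is bound to C1, and C1 is joined by a double bond to N7, which bears a methyl group. On the right, N7 sits on the ring and C1 ends as a carbonyl carbon with its hydrogen. C2-N7 forms and C2-O5 breaks, so the ring has moved from oxygen to nitrogen. O5-C1 rises to a double bond, and C1-N7 drops to a single bond. The same atoms react in all five members, and that settles what they share.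

What, then, differs, and how close does it stand to the reacting atoms? The varied group sits three ring bonds from C2, whichever way round the ring one counts. It is attached to none of C2, O5, C1 or N7. The members fall into two groups by the atom that joins the varied group to the ring. In the ethoxy member, `CCOc1cn[c:2]([O:5]/[CH:1]=[N:7]/C)nc1`, that atom is an oxygen, a different oxygen from O5. In the other four it is a carbon. Among those four, the methyl member has a single carbon in the group and the propyl member an open chain of three carbons. The isopropyl member branches at the attached carbon, and the cyclopropyl member, `C/N=C/Oc1ncc(C2CC2)cn1`, carries a three-membered ring.

How high is the barrier for each of them? Comparing the members calls for one convention, and unless something else is named, an energy here is an electronic energy at ωB97M-V/def2-TZVP on geometries from B3LYP-D3(BJ)/def2-SVP in the gas phase and a barrier is counted from the reactant at its lowest located minimum. The calculation places the five members as follows: in rising order of the barrier in electronic energy above the reactant at its lowest located minimum at ωB97M-V/def2-TZVP//B3LYP-D3(BJ)/def2-SVP in the gas phase: the isopropyl member, 36.6 kcal/mol, and the methyl member, 36.8 kcal/mol, and the propyl member, 36.8 kcal/mol, and the cyclopropyl member, 37.1 kcal/mol, about the same; the ethoxy member, 39.2 kcal/mol. Across the series this comes to a range of 2.6 kcal/mol between the lowest and the highest value of the barrier in electronic energy above the reactant at its lowest located minimum at ωB97M-V/def2-TZVP//B3LYP-D3(BJ)/def2-SVP in the gas phase in the series. Beside it stands a range of 2.3 kcal/mol between the lowest and the highest value of the barrier in electronic energy above the reactant at its lowest located minimum at B3LYP-D3(BJ)/def2-SVP in the gas phase in the series.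

Which other quantity changes from member to member along with the barrier? The reaction energy is the one to look at next. For the whole step from reactant to product, the calculation arrives at this sequence: in rising order of the reaction energy in electronic energy between the reactant and the product, each at its lowest located minimum at ωB97M-V/def2-TZVP//B3LYP-D3(BJ)/def2-SVP in the gas phase: the isopropyl member, -23.8 kcal/mol, and the cyclopropyl member, -23.7 kcal/mol, and the methyl member, -23.7 kcal/mol, and the propyl member, -23.6 kcal/mol, and the ethoxy member, -23.1 kcal/mol, about the same.

What do the two reacting bonds look like at the saddle point? The optimised structures have C2-N7 at 1.81 Å and C2-O5 at 1.69 Å at the transition state of the ethoxy member, and C2-N7 at 1.79 Å and C2-O5 at 1.67 Å at the transition state of the isopropyl member. Then come C2-N7 at 1.79 Å and C2-O5 at 1.67 Å at the transition state of the propyl member, C2-N7 at 1.80 Å and C2-O5 at 1.67 Å at the transition state of the methyl member and C2-N7 at 1.80 Å and C2-O5 at 1.67 Å at the transition state of the cyclopropyl member.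

Distances give the geometry, and the next question concerns the bonding itself: how far have the two bonds travelled by that point? Here by bond order is meant the Wiberg bond order in the IAO basis, at B3LYP-D3(BJ)/def2-SVP. For the oxygen-bearing group, the two forming and breaking bonds have made 44% of their change in bond order on average at the transition state of the ethoxy member. Among the carbon-bearing groups, the two forming and breaking bonds have made 44% of their change in bond order on average at the transition state of the isopropyl member. Likewise, the two forming and breaking bonds have made 43% of their change in bond order on average at the transition state of the propyl member. The methyl case reads the same way: the two forming and breaking bonds have made 43% of their change in bond order on average at the transition state of the methyl member. With the three-membered ring, the two forming and breaking bonds have made 43% of their change in bond order on average at the transition state of the cyclopropyl member.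

How evenly do the two bonds change in each member? The ethoxy saddle point comes with a synchronicity of 0.95 at the transition state of the ethoxy member. The isopropyl saddle point has a synchronicity of 0.92 at the transition state of the isopropyl member. The propyl saddle point has a synchronicity of 0.92 at the transition state of the propyl member. The methyl saddle point has a synchronicity of 0.92 at the transition state of the methyl member. The cyclopropyl saddle point has a synchronicity of 0.92 at the transition state of the cyclopropyl member.

Where on the path does the saddle point stand? The transition state is central in all five members.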